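`C[CH2:2][c:6]1c(C(=O)NC2CCCCC2)[n:10][n:9](-[c:1]2c(Cl)cc(Cl)c[cH:12]2)[c:3]1-[n:11]1[c:4]([CH3:8])cc[c:7]1[CH3:5]`

Start at the far end, at the six-membered ring of saturated carbons. That ring carries an amide nitrogen, and the amide carbonyl leads you onto a five-membered ring holding the bonded atoms N10 and N9. From there you step round past C6 to C3. Which bond moves? It is N11-C3, the link from that ring to a second five-membered ring, a pyrrole. The motion is a rotation around the bond that joins two aromatic rings, by way of the flat form. What flanks this bond? Around N11-C3, N9 bears an aryl ring, C6 bears a methylene carbon, C4 bears a methyl group and C7 bears a methyl group. The origin of both energies and geometries is the neural network potential OrbMol v2.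

The forecaster saw both rings blocked on both flanks, by the methyl groups at C4 and C7 on one side and by the ethyl group at C6 and the dichlorophenyl ring at N9 on the other, and reasoned that the rings began almost square to each other, a little off because the flanks were unequal. Conjugation between the rings seemed too weak to compete with that crowding. In the flat form, the forecaster pictured the methyl on C4 running into the ethyl at C6 while the methyl on C7 pressed against the aryl ring on N9. The ethyl could ease this by turning its end carbon out of the ring plane, and the aryl ring could present its face to the methyl, though its ortho chlorine limited that freedom. The wide outer angles of two five-membered rings splayed the groups apart, which argued for a barrier below that of a comparable pair of six-membered rings. Still, both contacts had to be passed at once, with bent exocyclic bonds and buckled rings, and the forecaster committed to a high barrier.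

The potential aims to copy ωB97M-V with def2-TZVPD. Now, what did the calculation find? Follow the axis first. The twist about N11-C3 runs from about 80° at the outset to 10° at the top and to about 70° at the finish. The forecast of 83° for the twist at the start was about 3° too wide. What happens at the top? At the top the torsion C4-N11-C3-N9 comes to -176°. In the flat form C4 lines up with C6, and C7 with N9. Where C4 passes C6, the nearest approach is H8···H2 at 1.91 Å, and where C7 passes N9, H5···C1 closes to 2.49 Å at the top. N11-C3 is 1.40 Å at the outset, 1.42 Å at the top and 1.40 Å at the finish. At the outset the angle C4-N11-C3 is 125°, at the top 124°, at the finish 124°. Does anything else move along? The group joined through N9-C1 turns as well.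

And the cost of all this? Barriers start from the starting form, as gas-phase electronic energy. The path crosses a saddle point 37.6 kcal/mol above the start. The path started from a single initial conformer. For the barrier the guess stood at 27.0 kcal/mol, 10.6 kcal/mol too low. Where does the path finish? The end lies at 0.9 kcal/mol against the start, which counts as level. A turn in the opposite sense is equivalent in the drawing, as one ring is symmetric about the axis, and was not computed.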